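In `C[S:2][O:1][C:7](C)(C)[C:5]#[C:6]C1CCC1>>C[S@@:2](=[O:1])[C:6](C1CCC1)=[C:5]=[C:7](C)C`, S2 carries a methyl group and is bonded to O1, and O1 joins it to C7. C7 carries two methyl groups and the alkyne carbon C5. The other alkyne carbon, C6, carries a cyclobutyl ring.

The step drawn here, read from left to right, is a [2,3]-sigmatropic rearrangement of a propargylic sulfenate to an allenyl sulfoxide.

Which sigma bonds change between these atoms? C6-S2 forms, and C7-O1 breaks. At the saddle point the reacting atoms form a ring of five atoms: O1, S2, C6, C5 and C7.

What do the drawings show for the other bonds among these atoms? C6-C5 drops from a triple to a double bond. C5-C7 rises to a double bond, and O1-S2 rises to a double bond.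

What does each reacting atom bear in `C[C:7](C)=[C:5]=[C:6](C1CCC1)[S@@:2](C)=[O:1]`? S2 is drawn as a stereocentre with its methyl group, O1 and C6. C6 carries the cyclobutyl ring and S2 at one end of the allene, and C7 carries the two methyl groups at the opposite end.

Geometries from B3LYP-D3(BJ)/def2-SVP; on them electronic energies in the gas phase, barriers from the reactant at its lowest located minimum.

The barrier of this step: 19.0 kcal/mol at B3LYP-D3(BJ)/def2-SVP; 21.6 kcal/mol at ωB97M-V/def2-TZVP; the move, +2.6 kcal/mol.

Its class, 138 steps computed alike, has a median of +1.5 kcal/mol for that change, with eight of ten from -0.5 kcal/mol to +4.0 kcal/mol: this step lies inside that span.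

In size the class's median move, +1.5 kcal/mol, stays under the allowance, so the allowance matters more; take the barrier at B3LYP-D3(BJ)/def2-SVP of a next step computed alike and add the median of its class; the barrier at ωB97M-V/def2-TZVP should lie within 2.5 kcal/mol of that: eight of ten or more of the steps counted came within the allowance.

With nothing added this step's barriers at B3LYP-D3(BJ)/def2-SVP and at ωB97M-V/def2-TZVP lie 2.6 kcal/mol apart; the median puts the sum at 20.5 kcal/mol, a distance of 1.1 kcal/mol: within the allowance.

This step does not belong to the 138 steps counted.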